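Question: for the cycloaddition `[CH:6]#[N+:3][NH-:8].COC(=O)CN1C(=O)[CH:4]=[CH:2]C1=O>>COC(=O)CN1C(=O)[C@@H:4]2[CH:6]=[N:3][NH:8][C@@H:2]2C1=O`, what is meant by the barrier, and which numbers can carry that name?

The bonds change in a ring of five atoms: C6, N3 and N8 of `[CH:6]#[N+:3][NH-:8]`, and C4 and C2 of `COC(=O)CN1C(=O)[CH:4]=[CH:2]C1=O`. C6-C4 forms and N8-C2 forms, so the three-atom chain closes onto the two alkene carbons of the imide ring. In the drawn structures C6-N3 drops to a double bond, and C4-C2 drops to a single bond. The product `COC(=O)CN1C(=O)[C@H:2]2[NH:8][N:3]=[CH:6][C@H:4]2C1=O` holds two fused five-membered rings that share C4 and C2. The methyl ester arm on the imide nitrogen is the same on both sides of the arrow.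

One saddle point lies between the two sides. How high is it, and from where is the height counted? Two molecules meet here, and they can be taken apart from each other or already joined in a complex. Which number belongs to each starting point? What do other levels give for the same geometries?

A convention comes before any energy: the level is ωB97M-V/def2-TZVP//B3LYP-D3(BJ)/def2-SVP in the gas phase and the energies are given in electronic energy, unless something else is named; a barrier is counted from the separated molecules.

With the partners apart, the calculation finds a barrier of -3.3 kcal/mol in electronic energy above the separated molecules at ωB97M-V/def2-TZVP//B3LYP-D3(BJ)/def2-SVP in the gas phase.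

With the other starting point, the same saddle point has a barrier of 6.0 kcal/mol in electronic energy above the complex of the two partners at ωB97M-V/def2-TZVP//B3LYP-D3(BJ)/def2-SVP in the gas phase.

How far apart do the two zeros lie at the level of the geometry? There, counted from the complex of the two partners the barrier in electronic energy at B3LYP-D3(BJ)/def2-SVP in the gas phase is 12.9 kcal/mol higher than counted from the separated molecules. Keep basis-set superposition in mind: with a double-zeta basis, partners that sit close use each other's basis functions, so the complex and the saddle point both come out a few kcal/mol too low relative to the separated molecules.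

Next comes the level of theory: with the saddle point and the minima on both sides kept as optimised at B3LYP-D3(BJ)/def2-SVP, the barrier in electronic energy above the separated molecules in the gas phase comes to -8.0 kcal/mol at B3LYP-D3(BJ)/def2-SVP, -8.4 kcal/mol at B3LYP-D3(BJ)/6-31G(d), -2.7 kcal/mol at M06-2X/def2-TZVP, -9.1 kcal/mol at PBE0-D3(BJ)/def2-SVP and -3.3 kcal/mol at ωB97M-V/def2-TZVP.

Each of three levels can be set against the geometry's own. For the other double-zeta basis, in electronic energy in the gas phase, the change from B3LYP-D3(BJ)/def2-SVP to B3LYP-D3(BJ)/6-31G(d)//B3LYP-D3(BJ)/def2-SVP moves the barrier, counted from the separated molecules, by 0.4 kcal/mol, which counts as about the same. For the second functional in the same basis, in electronic energy in the gas phase, the change from B3LYP-D3(BJ)/def2-SVP to PBE0-D3(BJ)/def2-SVP//B3LYP-D3(BJ)/def2-SVP lowers the barrier, counted from the separated molecules, by 1.1 kcal/mol. For one of the triple-zeta levels, in electronic energy in the gas phase, the change from B3LYP-D3(BJ)/def2-SVP to M06-2X/def2-TZVP//B3LYP-D3(BJ)/def2-SVP raises the barrier, counted from the separated molecules, by 5.3 kcal/mol.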